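All that a forecaster could see here were the structures and the bonds that change; no number of the calculation was in sight. The reaction as drawn is `COC/[CH:2]=[CH:7]/[CH2:6][S:3][C:5]#[N:1]>>COC[C@H:2]([CH:7]=[CH2:6])[N:1]=[C:5]=[S:3]`. As drawn, from left to right, this step is a [3,3]-sigmatropic rearrangement of an allylic cyanate or thiocyanate to an isocyanate or isothiocyanate. In the reactant, C2 carries the methoxymethyl group and is drawn double-bonded to C7, C6 is a methylene end bonded to S3, and S3 is bonded to C5, which ends in N1 through a triple bond. In the product, C2 holds N1 and C7, C6 is the terminal methylene of a vinyl group, and N1, C5 and S3 make up the isothiocyanate chain. N1-C2 forms, S3-C6 breaks, C6-C7 rises to a double bond, C7-C2 drops to a single bond and C5-S3 rises to a double bond. N1-C5 is drawn triple on the left and double on the right. The reacting atoms N1, C5, S3, C6, C7 and C2 form a ring of six atoms at the transition state.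

The forecaster reasoned that nitrogen is the preferred end of the thiocyanate, so the step should release some energy. It expected a smaller release here, since an internal alkene would be traded for a terminal vinyl group. The forecaster judged the methoxymethyl group on C2 to be weakly withdrawing, so it expected only a small effect on the barrier. It expected a barrier that mild heating could overcome. The forecaster reasoned that the soft, polarizable sulfur would let the long, weak S3-C6 bond stretch a good deal before N1-C2 closed. It expected S3-C6 to be the longer of the two distances at the transition state, since nitrogen is smaller than sulfur. The forecaster concluded that a step with so mild a release of energy would have a central transition state.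

For the energies, unless something else is named, barriers are counted from the reactant at its lowest located minimum and given in electronic energy, in the gas phase, at ωB97M-V/def2-TZVP//B3LYP-D3(BJ)/def2-SVP. The calculation gives a 27.2 kcal/mol barrier above the reactant at its lowest located minimum, in electronic energy at ωB97M-V/def2-TZVP//B3LYP-D3(BJ)/def2-SVP in the gas phase. The blind forecast of 27.0 kcal/mol for the barrier in electronic energy above the reactant at its lowest located minimum at ωB97M-V/def2-TZVP//B3LYP-D3(BJ)/def2-SVP in the gas phase turned out 0.2 kcal/mol too low, which counts as a hit. For the step as a whole, the computed value is a reaction energy of -3.6 kcal/mol between the reactant and the product, each at its lowest located minimum, in electronic energy at ωB97M-V/def2-TZVP//B3LYP-D3(BJ)/def2-SVP in the gas phase.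

Now to the geometry. Along the path, the sulfur-carbon bond shows an S3-C6 distance of 1.87 Å at the reactant end of the path and an S3-C6 distance of 2.63 Å at the transition state. The forecast of 2.50 Å for S3-C6 turned out 0.13 Å too short, which counts as a hit. The new nitrogen-carbon bond shows an N1-C2 distance of 1.44 Å at the product end of the path, and the optimised transition state has an N1-C2 distance of 2.18 Å at the transition state. The forecast of 2.25 Å for N1-C2 turned out 0.07 Å too long, which counts as a hit.

For what follows, by bond order is meant the Wiberg bond order in the IAO basis, by charge the IAO charge, at B3LYP-D3(BJ)/def2-SVP. Charges come next, with a charge of 0.22 e on S3 at the reactant end of the path beside a charge of -0.02 e on S3 at the transition state. The same comparison gives a charge of -0.13 e on C2 at the reactant end of the path beside a charge of 0.01 e on C2 at the transition state. For the nitrogen, the pair is a charge of -0.24 e on N1 at the reactant end of the path and a charge of -0.33 e on N1 at the transition state. For the methylene end, it is a charge of -0.29 e on C6 at the reactant end of the path and a charge of -0.21 e on C6 at the transition state.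

The forming and breaking bonds carry a bond order of 0.28 for N1-C2 and a bond order of 0.30 for S3-C6. Around C5 the transition state has a bond order of 1.52 for C5-S3 and a bond order of 2.41 for N1-C5. Along the carbon chain stand a bond order of 1.56 for C6-C7 and a bond order of 1.39 for C7-C2. N1-C2 has covered 28% of the way to its product bond order, and S3-C6 has covered 68% of the way to its product bond order. At the transition state, S3-C6 is further along than N1-C2. The path runs in one stage. On average the two forming and breaking bonds stand at 48% of their change in bond order at the transition state. The blind forecast that the transition state would be central holds: this is a central transition state.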